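`Cl[C:2][CH3:3]`

One bond to make, H3-C2, and one to break, H3-C3, both in `Cl[C:2][CH3:3]>>Cl[CH:2]=[CH2:3]`. As drawn, from left to right, this step is a 1,2-shift of hydrogen in a singlet carbene.

Reading the left side: C2 carries the chlorine and C3, and nothing else. C3 carries three hydrogens, H3 among them, and is joined to C2 by a single bond. Reading the right side: C2 now carries the chlorine, the former H3 and C3, while C3 keeps two hydrogens. C3-C2 rises to a double bond. Count the hydrogens as a check: three on C3 and none on C2 at the left, two on C3 and one on C2 at the right. The carbon-chlorine bond stands on both sides of the arrow, and the two other hydrogens stay where they are. Both sides hold the same atoms, so one molecule rearranges and H3 is the atom that travels, from C3 over to C2. Three atoms to keep an eye on, then: H3, C3 and C2.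

Conventions for these notes: the level is B3LYP-D3(BJ)/def2-SVP in the gas phase, the energies are given in electronic energy and a barrier is counted from the minimum at the reactant end of the path, unless something else is named; charges are IAO charges and bond orders are Wiberg bond orders in the IAO basis.

Now to the path itself, taken from the reactant end. How far does H3 stand from C2 near the start of the stretch, and what are its bond orders to C2 and C3? In the calculation, the point at 2% of the stretch of the path in which the bonds change has an electronic energy at B3LYP-D3(BJ)/def2-SVP in the gas phase of 1.9 kcal/mol above the minimum at the reactant end of the path, with 1.84 Å for H3-C2 (bond order 0.09), 1.13 Å for H3-C3 (0.84).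

Next stop along the path, still watching H3. Where does the transition state lie? On this path, 52% of the stretch of the path in which the bonds change lies before the transition state. Judged by how far the bond changes have come at the transition state, 48% on average (under 40% early, over 60% late), the transition state is central; the per cent of the stretch says where it lies on the way, which is another measure. How do H3-C2 and H3-C3 stand around that place? Here the point at 52% of the stretch of the path in which the bonds change has an electronic energy at B3LYP-D3(BJ)/def2-SVP in the gas phase of 13.3 kcal/mol above the minimum at the reactant end of the path, with 1.32 Å for H3-C2 (bond order 0.46), 1.31 Å for H3-C3 (0.46).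

How high is the climb from the minimum on the left? The climb comes out as a barrier of 13.3 kcal/mol above the minimum at the reactant end of the path, in electronic energy at B3LYP-D3(BJ)/def2-SVP in the gas phase. Alongside it stands a barrier of 12.7 kcal/mol above the minimum at the reactant end of the path, in electronic energy at ωB97M-V/def2-TZVP//B3LYP-D3(BJ)/def2-SVP in the gas phase. The path has a single stage.

Past the saddle, H3 is still the atom to watch. What do H3-C2 and H3-C3 look like toward the close of the stretch? The calculation finds that the point at 96% of the stretch of the path in which the bonds change has an electronic energy at B3LYP-D3(BJ)/def2-SVP in the gas phase of 14.2 kcal/mol below the minimum at the reactant end of the path, with 1.14 Å for H3-C2 (bond order 0.88), 1.73 Å for H3-C3 (0.05). The point at 96% of that stretch is not the path's end: its energy stands 44.3 kcal/mol above the minimum at the product end of the path. The step carries a reaction energy of -58.5 kcal/mol between the minima at the two ends of the path, in electronic energy at B3LYP-D3(BJ)/def2-SVP in the gas phase.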